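The ethoxy member: `CCO/[C:9]([C:8](CC)=[O:3])=[C:1](\C)[O:6][SiH3:4]>>CCO/[C:9](=[C:8](\CC)[O:3][SiH3:4])[C:1](C)=[O:6]`. The 3-pyridyl member: `CC[C:8](=[O:3])/[C:9](c1cccnc1)=[C:1](/C)[O:6][SiH3:4]>>CC/[C:8]([O:3][SiH3:4])=[C:9](\c1cccnc1)[C:1](C)=[O:6]`. Read from left to right, both reactions drawn here are of one class: each is a 1,5-shift of a silyl group between the two oxygens of a silyl enol ether of a 1,3-dicarbonyl compound.

Common to the ethoxy member and the 3-pyridyl member is the chain C8, C9, C1. In each reactant C8 is a ketone carbon that carries an ethyl group and is double-bonded to O3; C9 is joined to C8 by a single bond and to C1 by a double bond; C1 carries a methyl group and O6, and O6 carries the silyl group through Si4. One bond forms and one breaks: O3-Si4 forms, and O6-Si4 breaks. In the same step C8-C9 rises to a double bond, C1-O6 rises to a double bond, O3-C8 drops to a single bond and C9-C1 drops to a single bond. One group differs between the reactants, and it stands on C9: the ethoxy member has an ethoxy group there, bound through its oxygen, and the 3-pyridyl member has a 3-pyridyl group, bound through a ring carbon. That ring has six atoms, one of them nitrogen. C9 is the atom between C8 and C1, so the group stands next to both, on an atom outside the bonds that form and break, whose own bonds to C8 and C1 change order. Each product is again a silyl enol ether: Si4 is bound to O3, C8 carries the ethyl group and is double-bonded to C9, and C1, with its methyl group, is a ketone carbon double-bonded to O6.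

The kind of energy and the level stay the same throughout: electronic energy, at B3LYP-D3(BJ)/def2-SVP; the energies in both media rest on the geometries optimised in the gas phase; gaps of 1.0 kcal/mol or less are left uncalled; both members' barriers are counted from the reactant at its lowest located minimum. For the ethoxy member the barrier in the gas phase is 6.0 kcal/mol, for the 3-pyridyl member it is 4.8 kcal/mol: the two lie 1.2 kcal/mol apart, and the 3-pyridyl member has the lower barrier. In a conductor-like polarizable continuum model of acetonitrile the calculation gives 4.7 kcal/mol for the ethoxy member and 3.5 kcal/mol for the 3-pyridyl member; the gap is 1.2 kcal/mol, and the lower barrier is the 3-pyridyl member's. The change from the gas phase to the conductor-like model of acetonitrile moves the ethoxy member's barrier by -1.3 kcal/mol and the 3-pyridyl member's by -1.3 kcal/mol: taken as the 3-pyridyl member's barrier less the ethoxy member's, the gap is -1.2 kcal/mol before the change and after, the same to the tenth. Over 42 counted pairs, made of 51 reactions of this class, a gap moves by 0.2 kcal/mol in the median where a barrier moves by 1.0 kcal/mol (sizes alone), and by 0.6 kcal/mol or less in eight pairs of ten; of the 16 pairs whose gap is called in the gas phase, the order in the conductor-like model of acetonitrile is the same in 14, the reverse in none and too close to call in 2; this pair is one of those counted. Where a further pair of the class comes in, carry the gap over from the gas phase to the conductor-like model of acetonitrile unchanged and allow 0.6 kcal/mol, which covers eight cases of ten; the barriers themselves move at least twice as far: 1.0 kcal/mol in the median against 0.2 kcal/mol; what is counted is what the change of medium does to a pair's gap, not the error of the continuum model. This pair's own move of the gap, 0.0 kcal/mol, lies within the 0.6 kcal/mol that covers eight cases of ten; the pair's order holds: the 3-pyridyl member has the lower barrier in the gas phase and in the conductor-like model of acetonitrile.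

How often such an estimate holds was counted on some computed cases of the class; for further cases it may hold less often.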